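Take the drawing the way the forecaster met it: `C/[C:1](CC#N)=[S+:4]\[O-:3].CC(=O)[C:5]#[CH:8]>>CC(=O)[C:5]1=[CH:8][O:3][S:4][C@@:1]1(C)CC#N`. The forecaster's first thought was that the negatively charged O3 would be the most nucleophilic point of the dipole. As drawn, from left to right, this step is a 1,3-dipolar cycloaddition of a sulfine (a thiocarbonyl oxide) to an alkyne. Partner A is `C/[C:1](CC#N)=[S+:4]\[O-:3]`, which bears C1, O3 and S4, and partner B is `[CH:8]#[C:5]C(C)=O`, which bears C5 and C8.

Read the structures with me. In partner A, C1 carries a methyl group and a cyanomethyl group and is joined to S4, and S4 is joined to O3. In partner B, C5 carries the acetyl group and C8 is the terminal carbon of the alkyne. What must happen? C1-C5 forms and O3-C8 forms, which closes a ring of five atoms: C1, C5, C8, O3 and S4. C1-S4 drops to a single bond, and C5-C8 goes from the triple bond of partner B to the double bond of the ring.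

Where do you begin with no computer at hand? The forecaster reasoned that the acetyl group on C5 would pull electron density out of the alkyne and make C8 the electrophilic end. It expected O3 to attack C8, so O3-C8 should be the tighter of the two contacts at the saddle point. What of C1-C5? The forecaster reasoned that this bond would develop slowly because of the methyl and cyanomethyl groups on C1 and the acetyl group on C5. It expected C1-C5 to stay noticeably longer at the saddle point.

How high should the barrier be? The forecaster argued that a polarised dipole and an activated alkyne would lower the cost. It thought that the stiffness of an alkyne and the quaternary carbon being built at C1 would add to that cost. It reasoned that the two partners would have to pay for losing their residual translational and rotational freedom. And the look of the transition state? The forecaster concluded that both new bonds would be partly made and the charge separation partly quenched, which would put the transition state at the centre of the path.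

Now open the calculation. The level is ωB97M-V/def2-TZVP//B3LYP-D3(BJ)/def2-SVP in the gas phase and the energies are given in free energy (harmonic, 1 atm), unless something else is named; a barrier is counted from the complex of the two partners. The saddle point carries a single imaginary frequency of 463i cm-1. Of the stretching of the two forming bonds in the imaginary mode, O3-C8 makes up 79%. Start with the plain electronic climb, which comes to a barrier of 5.5 kcal/mol in electronic energy above the separated molecules at B3LYP-D3(BJ)/def2-SVP in the gas phase. Next comes a barrier of 27.5 kcal/mol in free energy (harmonic, 1 atm) above the complex of the two partners at ωB97M-V/def2-TZVP//B3LYP-D3(BJ)/def2-SVP in the gas phase. The blind forecast of 23.0 kcal/mol for the barrier in free energy (harmonic, 1 atm) above the complex of the two partners at ωB97M-V/def2-TZVP//B3LYP-D3(BJ)/def2-SVP in the gas phase came out 4.5 kcal/mol too low.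

What does the climb pay for? The electronic distortion energy of partner A at B3LYP-D3(BJ)/def2-SVP in the gas phase, 15.2 kcal/mol, is larger than that of partner B, 9.5 kcal/mol. Against those costs stands an electronic interaction energy of -19.3 kcal/mol between the two distorted partners at the transition state at B3LYP-D3(BJ)/def2-SVP in the gas phase. And the frontier orbitals? The gap from the HOMO of partner A to the LUMO of partner B at B3LYP-D3(BJ)/def2-SVP, 5.2 eV, and the gap from the HOMO of partner B to the LUMO of partner A at B3LYP-D3(BJ)/def2-SVP, 5.1 eV, are about the same.

Now take the two new bonds, one at a time. The calculation finds C1-C5 measuring 2.53 Å at the transition state. The forecast of 2.40 Å for C1-C5 came out 0.13 Å too short, which counts as a hit. The oxygen end shows O3-C8 measuring 1.83 Å. The forecast of 2.05 Å for O3-C8 came out 0.22 Å too long. The product ring has C1-C5 measuring 1.53 Å at the product end of the path and O3-C8 measuring 1.33 Å. For the step as a whole, the calculation has a -44.6 kcal/mol reaction energy in free energy (harmonic, 1 atm) between the minima at the two ends of the path at ωB97M-V/def2-TZVP//B3LYP-D3(BJ)/def2-SVP in the gas phase.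

One convention before the last question: by bond order is meant the Wiberg bond order in the IAO basis, by charge the IAO charge, at B3LYP-D3(BJ)/def2-SVP. How far have the new bonds come? The saddle point has a C1-C5 bond order of 0.21 at the transition state and an O3-C8 bond order of 0.48. The other three changing bonds show a C1-S4 bond order of 1.38, a C5-C8 bond order of 2.34 and an S4-O3 bond order of 1.07. Between the two molecules, partner A has given up 0.12 e of charge at the transition state, and partner B has taken up 0.12 e of charge at the transition state. C1-C5 has made 21% of its change in bond order at the transition state, and O3-C8 has made 40% of its change in bond order. The two forming bonds have made 31% of their change in bond order on average. The blind forecast that the transition state would be central does not hold: the transition state is early.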